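Let us begin with what the forecaster has on the board: the structure `O=Cc1ccc(-[c:3]2[n:9][s:6][c:1](=O)[o:5]2)cc1`, its two products, the list of bonds that change, the level and the medium, and not one number from the calculation. The ring in the drawing has five atoms. Going round it we meet C3, N9, S6, C1 and O5, and then we are back at C3. C3 carries the aryl ring with its formyl group in the para position, and C1 carries the exocyclic oxygen. Two bonds break, C3-O5 and S6-C1. C3-N9 rises to a triple bond and C1-O5 rises to a double bond. What leaves is carbon dioxide, and C3, N9 and S6 stay on the aryl ring as a nitrile sulfide.

From these structures the forecaster reasoned that the ring would fall apart in a cycloreversion. The forecaster argued that carbon dioxide would be a very stable fragment, but that the other fragment would be a high-energy dipole. The electronic energy should therefore climb from reactant to products. The transition state should then resemble the products, and both breaking bonds should be well stretched there. The forecaster argued that the triple-bond character growing between C3 and N9 would assist the cleavage of C3-O5. The forecaster reasoned that S6-C1 would start out longer and that sulfur would stay partly bound to C1 at the transition state. From these arguments it inferred one distance for each bond. The forecaster judged the height of the barrier from the class of reaction.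

Now we turn to the calculation, and we stay with the geometry for a while. The saddle point on this path has a single imaginary frequency of 421i cm-1. The path has a single stage. Let us take the bond between C3 and the ring oxygen. Here the optimised structures have a C3-O5 distance of 1.37 Å at the reactant end of the path and a C3-O5 distance of 2.03 Å at the transition state. The forecast of 1.95 Å for C3-O5 was 0.08 Å too short, which counts as a hit. Across the ring stands the bond between sulfur and the carbonyl carbon. For this one the calculation has an S6-C1 distance of 1.80 Å at the reactant end of the path and an S6-C1 distance of 2.22 Å at the transition state. The forecast of 2.20 Å for S6-C1 was 0.02 Å too short, which counts as a hit. How is the motion at the saddle point shared out? Of the stretching of the two breaking bonds in the imaginary mode, C3-O5 makes up 58%.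

With the geometry on the board, we can ask how high the climb is. The level is M06-2X/def2-TZVP//B3LYP-D3(BJ)/def2-SVP in the gas phase and the energies are given in electronic energy, unless something else is named; a barrier is counted from the minimum at the reactant end of the path. The calculation gives a barrier in electronic energy above the minimum at the reactant end of the path at M06-2X/def2-TZVP//B3LYP-D3(BJ)/def2-SVP in the gas phase that comes to 41.3 kcal/mol. The blind forecast of 32.0 kcal/mol for the barrier in electronic energy above the minimum at the reactant end of the path at M06-2X/def2-TZVP//B3LYP-D3(BJ)/def2-SVP in the gas phase was 9.3 kcal/mol too low. The step as a whole comes with a 13.5 kcal/mol reaction energy in electronic energy between the minima at the two ends of the path at M06-2X/def2-TZVP//B3LYP-D3(BJ)/def2-SVP in the gas phase.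

Let us go back to the saddle point and look at the electrons. By bond order is meant the Wiberg bond order in the IAO basis, by charge the IAO charge, at B3LYP-D3(BJ)/def2-SVP. The two breaking bonds appear as C3-O5 with a bond order of 0.28 at the transition state and S6-C1 with a bond order of 0.50. The other two bonds on our list appear as C3-N9 with a bond order of 2.21 and C1-O5 with a bond order of 1.55. On sulfur we find 0.36 e on S6 at the reactant end of the path and 0.11 e on S6 at the transition state. The ring oxygen carries -0.29 e on O5 at the reactant end of the path and -0.43 e on O5 at the transition state. How far along the way do the breaking bonds stand? C3-O5 has covered 73% of the way to its product bond order, and S6-C1 has covered 52% of the way to its product bond order. On average the two breaking bonds stand at 62% of their change in bond order. Remaining on the board is the position of the saddle point along the path: the blind forecast that the transition state would be late holds: the saddle point is late.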